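The reactant carries an imine nitrogen joined to a carbon that also bears an imino group and a methoxy group; the imine carbon holds a methyl and an ethyl group. The labelled reaction is `[H]/N=[C:9](\[N:1]=[C:3](\C)CC)[O:4]C>>CC[C:3](C)([N:1]=[C:9]=N)[O:4]C`. As drawn, the methoxy oxygen changes its carbon partner: C3-O4 forms and C9-O4 breaks, and the reacting atoms form a ring of four atoms at the transition state.

Reactant end of the path, transition state, product end: in that order, the Wiberg orders (IAO basis, at B3LYP-D3(BJ)/def2-SVP) of the bonds that change: C3-O4 0.01, 0.55, 0.95; C9-O4 1.05, 0.67, 0.01; C3-N1 1.83, 1.15, 0.94; C9-N1 1.07, 1.40, 1.94. Both bonds of the methoxy oxygen O4 to the carbon atoms of the ring are partial at that point: at the transition state C3-O4, which forms, has gone through 58% of its change in bond order, the most among the bonds that form or break, and C9-O4, which breaks, through 36%, the least. Over the bonds that form or break (C3-O4 and C9-O4), and not over those that only change their order, the synchronicity at the transition state comes to 0.78; at 1 all of them would have gone through the same share of their change in bond order.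

The IAO charges on the labelled atoms, at B3LYP-D3(BJ)/def2-SVP, in e, again at the reactant end of the path, the transition state and the product end: C3 0.22, 0.38, 0.33; N1 -0.30, -0.50, -0.33; C9 0.42, 0.40, 0.33; O4 -0.34, -0.30, -0.39. N1 is the nitrogen that bridges the two carbon atoms of the ring, drawn with a double bond to C3 in the reactant and with a double bond to C9 in the product; N1 is more negative at the transition state than at either end of the path: by 0.20 e than at the reactant end, by 0.17 e than at the product end. C3 is the carbon that bears the methyl and the ethyl group and receives the methoxy oxygen; among the labelled atoms C3 has become more positive by 0.16 e on the way to the transition state, more than any other. Reactant end of the path, transition state, product end: in that order, the sum of the Wiberg orders of the changing bonds that end at one atom: N1 (C3-N1 and C9-N1): 2.90, 2.55, 2.88, the transition state's the lowest of the three; C3 (C3-O4 and C3-N1): 1.84, 1.70, 1.89, the transition state's the lowest of the three. Of every 100 labelled atoms, in the steps computed for this set as this one was, that have two or more changing bonds and are more negative at the transition state than at either end of the path, the sum of these bonds' orders is lowest at the transition state, by 0.10 or more against both ends, in 95, neither lowest nor highest by that much in 5, and highest in 0; N1 is one of the 95 with the lowest sum at the transition state. For the passage of the methoxy group from C9 to C3 the calculation gives a 48.4 kcal/mol barrier in electronic energy above the minimum at the reactant end of the path at ωB97M-V/def2-TZVP//B3LYP-D3(BJ)/def2-SVP in the gas phase.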